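Groups at the reacting atoms, read straight off the drawing of `[CH:2]#[N+:3][NH-:5].c1csc([C:8]#[CH:9])c1>>c1csc(-[c:8]2[cH:2][n:3][nH:5][cH:9]2)c1`: C8 of the alkyne carries a thiophene ring, joined through the ring carbon next to sulfur, and C9, the other alkyne carbon, carries one hydrogen. As drawn, from left to right, this step is a 1,3-dipolar cycloaddition of a nitrile imine to an alkyne.

The nitrile imine `[CH:2]#[N+:3][NH-:5]` carries hydrogen alone at both of its ends. C2 bears one hydrogen and is triple-bonded to N3. N3 bears the formal positive charge and is bonded to N5, which bears one hydrogen and the formal negative charge. The alkyne `c1csc([C:8]#[CH:9])c1` has its triple bond between C8 and C9, with the thiophene ring on one carbon and hydrogen on the other.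

The two ends of the nitrile imine, C2 and N5, are the atoms that take up new partners. C2 joins C8, the alkyne carbon with the thiophene ring, and C2-C8 forms. N5 joins C9, the alkyne carbon with the hydrogen, and N5-C9 forms. Both new bonds belong to the same step. C2-N3 and C8-C9, each triple as drawn, stop being triple bonds. No atom leaves either molecule. At the saddle point, the reacting atoms C2, N3, N5, C9 and C8 form a ring of five atoms.

What is new in `c1csc(-[c:8]2[cH:2][n:3][nH:5][cH:9]2)c1` is a five-membered pyrazole ring of three carbons and two nitrogens. C8 now bears the thiophene ring, C2 and C9 each bear a hydrogen, N5 bears a hydrogen and N3 bears none. The product carries no formal charges.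

Both barriers are electronic energies in the gas phase, counted from the separated molecules, on geometries from B3LYP-D3(BJ)/def2-SVP. This step's barrier reads 6.5 kcal/mol at B3LYP-D3(BJ)/def2-SVP and 9.7 kcal/mol at ωB97M-V/def2-TZVP, a move by +3.2 kcal/mol. For that change the class's median is +3.5 kcal/mol over 103 steps computed alike; eight of ten lie between +2.6 kcal/mol and +4.8 kcal/mol; this step lies inside that span. In eight of ten or more of these steps the class's median, added to the barrier at B3LYP-D3(BJ)/def2-SVP, gave the barrier at ωB97M-V/def2-TZVP to within 1.3 kcal/mol: on a next step of the class computed alike allow for that much. On this step itself 6.5 kcal/mol with the median added gives 10.0 kcal/mol, 0.3 kcal/mol from the 9.7 kcal/mol at ωB97M-V/def2-TZVP: within that allowance.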